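Start with what sits on the reacting atoms in the reaction as drawn: `[CH:6]#[N+:7][NH-:4].c1coc([CH:1]=[O:2])n1>>c1coc([C@@H:1]2[NH:4][N:7]=[CH:6][O:2]2)n1`. The step drawn here, read from left to right, is a 1,3-dipolar cycloaddition of a nitrile imine to a carbonyl group.

Take the nitrile imine, `[CH:6]#[N+:7][NH-:4]`, and ask what it carries. You find hydrogen and nothing else: one hydrogen on C6, one on N4, and none on N7, the atom between them. C6 is joined to N7 by a triple bond and N7 to N4 by a single bond. The formal charges are drawn as plus on N7 and minus on N4.

Now the partner, `c1coc([CH:1]=[O:2])n1`. What sits at its reacting atoms? C1 is the aldehyde carbon. It bears one hydrogen, it has a double bond to O2, and its remaining bond goes to an oxazole ring, a ring of five atoms. The carbon of that ring that bears C1 stands between the ring oxygen and the ring nitrogen. O2 is bonded to C1 alone.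

Which ends meet? Two bonds form: C6-O2 joins the terminal carbon of the nitrile imine to the aldehyde oxygen, and N4-C1 joins its terminal nitrogen to the aldehyde carbon. In the same step O2-C1 drops to a single bond, and C6-N7 goes from a triple bond to a double bond. At the saddle point, the reacting atoms form a ring of five atoms.

What is new in the product, `c1coc([C@@H:1]2[NH:4][N:7]=[CH:6][O:2]2)n1`? A neutral ring of five atoms, with the sequence C1, N4, N7, C6, O2. C1 now bears hydrogen, the oxazole ring, O2 and N4, and it is drawn with a defined configuration. N4 keeps its hydrogen, and C6 keeps its own.

Barriers from the separated molecules, in electronic energy, in the gas phase, on geometries optimised at B3LYP-D3(BJ)/def2-SVP. This step's barrier reads 3.5 kcal/mol at B3LYP-D3(BJ)/def2-SVP and 5.9 kcal/mol at B3LYP-D3(BJ)/def2-TZVP, a move by +2.4 kcal/mol. That move has a median of +2.9 kcal/mol in its class (39 steps computed alike) and runs from +2.4 kcal/mol to +4.7 kcal/mol in eight of ten: this step lies at the lower edge of that span. In eight of ten or more of these steps the class's median, added to the barrier at B3LYP-D3(BJ)/def2-SVP, gave the barrier at B3LYP-D3(BJ)/def2-TZVP to within 1.8 kcal/mol: on a next step of the class computed alike allow for that much. This step's own sum, 6.4 kcal/mol, misses its barrier at B3LYP-D3(BJ)/def2-TZVP by 0.5 kcal/mol: within the allowance; with nothing added the two barriers lie 2.4 kcal/mol apart; this step is itself among the 39 steps counted.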